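The case opens with the drawn structure: `c1ccc(-c2sccc2[CH:7]=[O:4])cc1.[FeH2:8]<-1<-2(<-[C-]#[O+])<-[NH:9](CC[P:6]1(c1ccccc1)c1ccccc1)CC[P:1]2(c1ccccc1)c1ccccc1>>[FeH+:8]<-1<-2(<-[NH:9](CC[P:6]1(c1ccccc1)c1ccccc1)CC[P:1]2(c1ccccc1)c1ccccc1)<-[C-]#[O+].c1ccc(-c2sccc2[CH2:7][O-:4])cc1`. The walk starts at the outer end of the organic partner, a phenyl ring, and follows its bond to a thiophene ring, reaching the carbon next to sulfur. The neighbouring ring carbon carries the aldehyde group, in which C7 is bonded to O4. That group ends the organic partner, and the walk resumes in the metal partner at the phenyl groups on P1 and P6. From each phosphorus an ethylene chain runs to N9, which carries H9. Each of these atoms lends electrons to Fe8, the goal of the walk, and the metal also holds H8a and H8b as hydrides. The ligands of Fe8 at the start include carbon monoxide and an amine pincer with two diphenylphosphino arms. The end of the drawing puts a positive charge on Fe8 and a negative charge on O4. In kind, the step is a hydride transfer from iron to a carbonyl carbon, which gives an ion pair. By the drawing, C7-H8a forms, and Fe8-H8a breaks. The coordinates and energies come from OrbMol v2 (a neural network potential).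

The drawing leaves several matters open. Do the partners begin apart? The two drawn molecules make up one complex at the start. Which spin state applies? All three points were computed with paired spins, as a singlet. What becomes of H9? H9 stays on N9, and at the end it holds O4 in an ion pair, and its own move was not followed. Does H8a part from the metal entirely at the finish? At the end H8a still bridges to Fe8, although the drawing gives no bond.

The account of shape begins with the outer points. No bond lengths are given for the start and the end, as too few were checked. The saddle point carries the full set of distances, starting with the travelling hydrogen. C7-H8a reads 1.61 Å at the top, and Fe8-H8a measures 1.63 Å at the top. The contact between the partners comes next: O4···H9 is 1.86 Å at the top, and N9-H9 stands at 1.03 Å at the top. The carbonyl unit of the aldehyde follows: O4-C7 measures 1.25 Å at the top. The atoms that stay on the metal complete the picture: Fe8-H8b is 1.54 Å at the top, and Fe8-N9 is 2.06 Å at the top. Fe8-P6 is 2.19 Å at the top, and at the top Fe8-P1 reads 2.19 Å.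

The energies need a short preface. OrbMol v2 imitates ωB97M-V/def2-TZVPD, and a small network trained at that level on similar steps corrected the electronic energies. Zero-point energy is missing from the electronic energies, while a hydrogen moves in this step. The zero is the starting form, with gas-phase electronic energy. The step takes a climb of 5.4 kcal/mol to the saddle point. The barrier starts from a single conformer and arrangement of the partners, and a lower one may exist. The end lies 1.5 kcal/mol above the start, and the ion pair faces a return barrier of 3.9 kcal/mol.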